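In the azide `CC[N:8]=[N+:6]=[N-:2]` an ethyl group sits on N8, N6 is the central nitrogen, and N2 is the terminal nitrogen with no substituent. In the alkyne `[CH:3]#[C:7]CCC(=O)OC` the two carbons of the triple bond are C3 and C7. C3 carries a hydrogen, and C7 carries a chain of two methylene groups that ends in a methyl ester. The whole step is drawn as `CC[N:8]=[N+:6]=[N-:2].COC(=O)CC[C:7]#[CH:3]>>CC[n:8]1[n:6][n:2][c:7](CCC(=O)OC)[cH:3]1`. As drawn, from left to right, this step is a 1,3-dipolar cycloaddition of an azide to an alkyne. Two bonds form, N8-C3 and N2-C7. The drawn product holds a five-membered ring of N8, N6, N2, C7 and C3, with the ethyl group still on N8 and the ester chain still on C7.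

From these structures the forecaster judged the ethyl group a simple alkyl substituent. The forecaster reasoned that the ester group stood too far from C7 to activate the alkyne. It reasoned that two such plain partners should react slowly. It also expected the orientation that joins N8 to C3 to be slightly less favourable than the opposite one. The forecaster argued that two pi bonds would be traded for two new sigma bonds and a closed ring. It expected that trade to make the reaction energy clearly negative.

How high is the saddle point? Energies are given in electronic energy at ωB97M-V/def2-TZVP//B3LYP-D3(BJ)/def2-SVP in the gas phase and a barrier is counted from the separated molecules, unless something else is named. The calculation finds a 19.4 kcal/mol barrier above the separated molecules, in electronic energy at ωB97M-V/def2-TZVP//B3LYP-D3(BJ)/def2-SVP in the gas phase. The blind forecast of 25.5 kcal/mol for the barrier in electronic energy above the separated molecules at ωB97M-V/def2-TZVP//B3LYP-D3(BJ)/def2-SVP in the gas phase came out 6.1 kcal/mol too high.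

Next comes the question of the zero. The two partners also form a complex, and this minimum at the reactant end of the path is a second starting point. That count gives a 24.0 kcal/mol barrier above the complex of the two partners, in electronic energy at ωB97M-V/def2-TZVP//B3LYP-D3(BJ)/def2-SVP in the gas phase. Counted from the complex of the two partners the barrier in electronic energy at B3LYP-D3(BJ)/def2-SVP in the gas phase is 8.2 kcal/mol higher than counted from the separated molecules. One caution: in a basis of this size each partner borrows the other's basis functions once the two are close, which lowers the complex and the transition state by a few kcal/mol against the separated molecules (basis-set superposition).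

The saddle point and the minima can also be kept as they are while only the energy is evaluated anew. Side by side, the barrier in electronic energy above the separated molecules in the gas phase, always with the saddle point and the minima on both sides as optimised at B3LYP-D3(BJ)/def2-SVP, comes to 12.8 kcal/mol at B3LYP-D3(BJ)/def2-SVP, 16.6 kcal/mol at M06-2X/6-31G(d), 21.9 kcal/mol at M06-2X/def2-TZVP and 19.4 kcal/mol at ωB97M-V/def2-TZVP. From B3LYP-D3(BJ)/def2-SVP to M06-2X/6-31G(d)//B3LYP-D3(BJ)/def2-SVP the barrier, counted from the separated molecules, rises by 3.8 kcal/mol; both barriers are in electronic energy in the gas phase. Likewise, from B3LYP-D3(BJ)/def2-SVP to M06-2X/def2-TZVP//B3LYP-D3(BJ)/def2-SVP the barrier, counted from the separated molecules, rises by 9.1 kcal/mol; both barriers are in electronic energy in the gas phase.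

What remains is where the step leads. The step delivers a reaction energy of -76.9 kcal/mol between the separate, relaxed molecules of the two sides, in electronic energy at ωB97M-V/def2-TZVP//B3LYP-D3(BJ)/def2-SVP in the gas phase. For this quantity, the blind forecast of -62.0 kcal/mol for the reaction energy in electronic energy between the separate, relaxed molecules of the two sides at ωB97M-V/def2-TZVP//B3LYP-D3(BJ)/def2-SVP in the gas phase came out 14.9 kcal/mol too high. The path shows a reaction energy of -70.2 kcal/mol between the minima at the two ends of the path, in electronic energy at ωB97M-V/def2-TZVP//B3LYP-D3(BJ)/def2-SVP in the gas phase. The optimisation yields a reaction energy of -67.4 kcal/mol between the minima at the two ends of the path, in electronic energy at B3LYP-D3(BJ)/def2-SVP in the gas phase.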